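`COC(=O)[C:4]1=[C:10](C(F)(F)F)[N:5](C)[C:8](=[O:3])[C:9]1=O>>COC(=O)[C:4](/[C:10](C(F)(F)F)=[N:5]/C)=[C:9]=O.[C-:8]#[O+:3]`

`COC(=O)[C:4]1=[C:10](c2ccoc2)[N:5](C)[C:8](=[O:3])[C:9]1=[O:2]>>COC(=O)[C:4](/[C:10](c1ccoc1)=[N:5]/C)=[C:9]=[O:2].[C-:8]#[O+:3]`

Each of the two reactions drawn here, read from left to right, is a loss of carbon monoxide from a pyrrole-2,3-dione to an imidoylketene.

Same in the trifluoromethyl member and the 3-furyl member: a five-membered ring of C4, C10, N5, C8 and C9, with C4-C10 drawn as its double bond. C4 carries the methyl ester group, N5 carries a methyl group, C8 carries the carbonyl oxygen O3, and C9 carries a second carbonyl oxygen. Two bonds break, N5-C8 and C8-C9, which frees C8 from the ring with O3 still attached. C8-O3 rises to a triple bond. As drawn, the ring opens and no bond forms between atoms that were apart; the change in the remaining chain is one of bond order. N5-C10 rises to a double bond, C4-C10 drops to a single bond, and C9-C4 rises to a double bond.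

The one group that changes is the one on C10. The trifluoromethyl member has a trifluoromethyl group there, bound through its carbon, and the 3-furyl member has a furan ring, bound through one of its ring carbons. That group stands directly on C10, an atom in neither broken bond but with both of its ring bonds changing order, and C10 is next to N5.

Each reaction gives two products: carbon monoxide from C8 and O3, and an open chain. In that chain, the methyl-bearing N5 is an imine nitrogen on C10, and C4 holds the ester group, C10 and the ketene unit with C9.

The barriers are given in electronic energy, all of them at B3LYP-D3(BJ)/def2-SVP; the energies in both media rest on the geometries optimised in the gas phase; both members' barriers are counted from the reactant at its lowest located minimum; gaps of 1.0 kcal/mol or less are left uncalled.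

The trifluoromethyl member comes to a barrier of 43.3 kcal/mol in the gas phase, the 3-furyl member to one of 48.5 kcal/mol: the two lie 5.2 kcal/mol apart, and the trifluoromethyl member has the lower barrier.

In a conductor-like polarizable continuum model of toluene, the trifluoromethyl member has a barrier of 45.3 kcal/mol and the 3-furyl member one of 50.8 kcal/mol, a gap of 5.5 kcal/mol with the trifluoromethyl member as the lower.

The barriers move by +2.0 kcal/mol for the trifluoromethyl member and by +2.3 kcal/mol for the 3-furyl member between the gas phase and the conductor-like model of toluene; taken as the 3-furyl member's barrier less the trifluoromethyl member's, the gap is +5.2 kcal/mol in the gas phase and +5.5 kcal/mol in the conductor-like model of toluene, a move of 0.3 kcal/mol.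

Among 252 counted pairs that 158 reactions of the class form, the sizes of the moves have these medians: 2.8 kcal/mol for a barrier, 0.3 kcal/mol for a gap; for eight of ten gaps the move is 0.7 kcal/mol or less; taken over the 186 pairs whose gap is called in the gas phase: the same order in the conductor-like model of toluene in 181, the other order in none, too close to call in 5; the class's count takes in this pair too.

With a further pair of the class in view, the estimate of the gap in the conductor-like model of toluene is the gap in the gas phase, to within 0.7 kcal/mol in eight cases of ten; a single barrier is another matter: its median move, 2.8 kcal/mol, is at least twice the gap's, 0.3 kcal/mol; these numbers are on the change of medium alone, not on how true the continuum model is.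

For this pair the gap's move is 0.3 kcal/mol: within the 0.7 kcal/mol that covers eight cases of ten; the pair's order holds: the trifluoromethyl member has the lower barrier in the gas phase and in the conductor-like model of toluene.

How often such an estimate holds was counted on some computed cases of the class; for further cases it may hold less often.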